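Take the bonds by their labels in this step: `O=[N+]([O-])c1ccc([C:1]2=[CH:2][CH:7]=[CH:5][CH2:8][S:6]2)cc1>>O=[N+]([O-])c1ccc([C:1](/[CH:2]=[CH:7]\[CH:5]=[CH2:8])=[S:6])cc1`. S6-C8 breaks, and no new bond joins two atoms that were apart. The ring of six atoms, S6, C1, C2, C7, C5 and C8, opens to a chain. Along that chain the drawn double bonds change places. S6-C1 rises to a double bond, C8-C5 rises to a double bond and C7-C2 rises to a double bond. C5-C7 drops to a single bond, and C2-C1 drops to a single bond. C1 carries the benzene ring with its nitro group, and that ring takes no part in the drawn changes.

As drawn, from left to right, this step is a six-electron ring opening of a 2H-thiopyran, in which the bond from sulfur to the saturated ring carbon breaks, to an open-chain thiocarbonyl compound with a cis middle double bond.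

For anyone planning to make or keep the ring compound, three questions come up. How high is the barrier to the open chain? What is the reaction energy? And how far do those two numbers differ from one level of theory to the next? The saddle point and the minima on both sides were optimised at B3LYP-D3(BJ)/def2-SVP, and every other level here is a single point on those geometries. What follows is electronic energy at B3LYP-D3(BJ)/def2-SVP in the gas phase wherever nothing else is named, with each barrier counted from the reactant at its lowest located minimum.

For opening the ring, the calculation finds a 25.9 kcal/mol barrier above the reactant at its lowest located minimum, in electronic energy at B3LYP-D3(BJ)/def2-SVP in the gas phase. Reaching the open chain comes with a reaction energy between the reactant and the product, each at its lowest located minimum, in electronic energy at B3LYP-D3(BJ)/def2-SVP in the gas phase that comes to 15.2 kcal/mol.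

Now the other levels, one functional after another. The first of them keeps the basis set of the geometries and takes another functional. It gives a 31.3 kcal/mol barrier above the reactant at its lowest located minimum, in electronic energy at ωB97X-D/def2-SVP//B3LYP-D3(BJ)/def2-SVP in the gas phase, alongside a reaction energy between the reactant and the product, each at its lowest located minimum, in electronic energy at ωB97X-D/def2-SVP//B3LYP-D3(BJ)/def2-SVP in the gas phase that comes to 18.6 kcal/mol. In electronic energy in the gas phase, the change from B3LYP-D3(BJ)/def2-SVP to ωB97X-D/def2-SVP//B3LYP-D3(BJ)/def2-SVP raises the barrier, counted from the reactant at its lowest located minimum, by 5.4 kcal/mol.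

The same functional with another basis set gives a 30.6 kcal/mol barrier above the reactant at its lowest located minimum, in electronic energy at ωB97X-D/6-311+G(d,p)//B3LYP-D3(BJ)/def2-SVP in the gas phase, and with it a reaction energy between the reactant and the product, each at its lowest located minimum, in electronic energy at ωB97X-D/6-311+G(d,p)//B3LYP-D3(BJ)/def2-SVP in the gas phase that comes to 16.6 kcal/mol. In electronic energy in the gas phase, the change from B3LYP-D3(BJ)/def2-SVP to ωB97X-D/6-311+G(d,p)//B3LYP-D3(BJ)/def2-SVP raises the barrier, counted from the reactant at its lowest located minimum, by 4.7 kcal/mol.

Two levels remain, and they share one basis set. The first of the pair brings a 32.4 kcal/mol barrier above the reactant at its lowest located minimum, in electronic energy at M06-2X/def2-TZVP//B3LYP-D3(BJ)/def2-SVP in the gas phase, next to a reaction energy between the reactant and the product, each at its lowest located minimum, in electronic energy at M06-2X/def2-TZVP//B3LYP-D3(BJ)/def2-SVP in the gas phase that comes to 19.0 kcal/mol. In electronic energy in the gas phase, the change from B3LYP-D3(BJ)/def2-SVP to M06-2X/def2-TZVP//B3LYP-D3(BJ)/def2-SVP raises the barrier, counted from the reactant at its lowest located minimum, by 6.5 kcal/mol.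

The second of the pair brings a 33.0 kcal/mol barrier above the reactant at its lowest located minimum, in electronic energy at ωB97M-V/def2-TZVP//B3LYP-D3(BJ)/def2-SVP in the gas phase, next to a reaction energy between the reactant and the product, each at its lowest located minimum, in electronic energy at ωB97M-V/def2-TZVP//B3LYP-D3(BJ)/def2-SVP in the gas phase that comes to 19.5 kcal/mol. In electronic energy in the gas phase, the change from B3LYP-D3(BJ)/def2-SVP to ωB97M-V/def2-TZVP//B3LYP-D3(BJ)/def2-SVP raises the barrier, counted from the reactant at its lowest located minimum, by 7.1 kcal/mol.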